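Two bonds have to break in `CC(C)(C)[C:1]1=[C:3](C)[CH2:8][C:5](=[O:2])[CH2:4]1>>CC(C)(C)[C:1]([C:3](C)=[CH2:8])=[CH2:4].[C-:5]#[O+:2]`: C4-C5 and C8-C5.

The step drawn here, read from left to right, is a cheletropic loss of carbon monoxide from a cyclic ketone to a diene.

What is the reactant? The reactant `CC1=C(C(C)(C)C)CC(=O)C1` is a five-membered ring of carbon atoms that holds one ketone group and one ring double bond.

Where do these groups stand? C5 is the carbonyl carbon and O2 its oxygen. C1 and C3 are the two ends of the ring double bond. C4 lies between C5 and C1, and C8 lies between C5 and C3.

What stands on the product side? There are two molecules: the diene `C=C(C)C(=C)C(C)(C)C` and carbon monoxide `[C-]#[O+]`.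

Which bonds are gone? C4-C5 breaks and C8-C5 breaks. The ring is open on both sides of C5, and C5 and O2 stand as a molecule of their own.

Which bonds are new? No pair of atoms is bonded on the product side that was unbonded in the reactant. C4-C1 rises to a double bond, C3-C8 rises to a double bond, and C1-C3 drops to a single bond. C5-O2, double in the reactant, is drawn triple in the product, with a formal negative charge on C5 and a formal positive charge on O2.

What sits at the reacting atoms? C1 bears a tert-butyl group and C3 a methyl group. C4 and C8 are methylene carbons in the reactant and the two terminal carbons of the diene.

The geometries, the harmonic frequencies and the energies all come from one level, B3LYP-D3(BJ)/def2-SVP in the gas phase; the class is one in which one molecule becomes two; the two reaction energies told here are taken between the separate, relaxed molecules of the two sides, as the product side's energy less the reactant side's; each species counts as an ideal gas at 1 atm, 298.15 K.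

The electronic reaction energy of this step, 33.1 kcal/mol, becomes 18.7 kcal/mol in free energy: the correction amounts to -14.4 kcal/mol.

By itself the entropy term is -11.9 kcal/mol: each of the two products has translation and rotation of its own, where the one reactant had a single share; the rest of the correction, -2.5 kcal/mol, is zero-point energy and thermal enthalpy.

Whatever the class, over 8,144 computed steps in which one molecule becomes two, the largest with 24 non-hydrogen atoms, -15.1 kcal/mol is the median correction, and from -17.1 kcal/mol to -13.3 kcal/mol lie four in five; without a class to go by, the estimate is the electronic reaction energy less 15.1 kcal/mol, give or take 2.0 kcal/mol. The margin is too narrow for some kinds of splitting, though, which take off about 18 kcal/mol.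

The 454 steps counted for this class have their median correction at -14.8 kcal/mol, and four in five of the corrections lie between -15.3 kcal/mol and -14.1 kcal/mol; this step's own correction lies inside that range.

To estimate the reaction energy in free energy of a further step of this class, take 14.8 kcal/mol off its electronic reaction energy and allow 0.7 kcal/mol (how far that range reaches from its median); the margins told here describe the correction's spread, not the reaction energy's accuracy.

The coarser rule, worked on this step, gives 18.0 kcal/mol where the calculation has 18.7 kcal/mol: 0.7 kcal/mol apart, inside the coarser rule's margin of 2.0 kcal/mol.

Worked with the class's median, 33.1 kcal/mol less 14.8 kcal/mol comes to 18.3 kcal/mol, 0.4 kcal/mol from the computed 18.7 kcal/mol, inside the class's margin of 0.7 kcal/mol; of the two the class's rule lands nearer. On the same geometries the more reliable ωB97M-V/def2-TZVP gives this step an electronic reaction energy of +26.6 kcal/mol.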